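A forecaster working from the structures alone could see the atoms of both molecules, the bonds that change, the level, the medium and the question; it could see no number of the calculation. The reaction as drawn is `F[C:3]([CH:2]=[CH2:7])=[CH2:1].C/[N:9]=[CH:8]/C1OCCO1>>C[N:9]1[CH2:1][C:3](F)=[CH:2][CH2:7][C@@H:8]1C1OCCO1`. The step drawn here, read from left to right, is a hetero-Diels-Alder reaction of a diene with a heterodienophile. To name the molecules, partner A is `[CH2:7]=[CH:2][C:3](=[CH2:1])F`, which bears C1, C2, C3 and C7, and partner B is `C/[N:9]=[CH:8]/C1OCCO1`, which bears C8 and N9.

In partner A, fluorine stands on C3, and C1 and C7 are the two methylene ends of the diene. In partner B, N9 carries a methyl group and C8 carries a dioxolane ring. Two bonds form, C7-C8 and C1-N9, so a six-membered ring closes through N9, C1, C3, C2, C7 and C8. C2-C3 rises to a double bond, while C7-C2 and C3-C1 drop to single bonds and C8-N9 drops to a single bond.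

The forecaster reasoned that the alkyl group on N9 would leave the imine weakly activated. It reasoned that no acid or metal would assist the step, and it expected a barrier above that of a parent all-carbon case. The forecaster argued that the fluorine on C3 would make C1 the electron-rich end of the diene. The forecaster judged C8 to be the electron-poor end of the imine. The forecaster inferred that pairing C1 with N9 would make a poor polarity match. The forecaster concluded that C7-C8 should be clearly shorter at the transition state, and that C1-N9 should be considerably longer. The forecaster pictured both new bonds as roughly midway formed at the transition state, and it expected that point to be central.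

Now to the calculation, where energies are given in electronic energy at ωB97M-V/def2-TZVP//B3LYP-D3(BJ)/def2-SVP in the gas phase and a barrier is counted from the separated molecules, unless something else is named. The frontier orbitals of the two molecules open the account: partner A has the HOMO of partner A at -6.6 eV at B3LYP-D3(BJ)/def2-SVP and the LUMO of partner A at -1.3 eV at B3LYP-D3(BJ)/def2-SVP. Partner B has the HOMO of partner B at -6.7 eV at B3LYP-D3(BJ)/def2-SVP and the LUMO of partner B at -0.5 eV at B3LYP-D3(BJ)/def2-SVP. Of the two pairings of these orbitals, the gap from the HOMO of partner B to the LUMO of partner A at B3LYP-D3(BJ)/def2-SVP, 5.5 eV, is smaller than the gap from the HOMO of partner A to the LUMO of partner B at B3LYP-D3(BJ)/def2-SVP, 6.2 eV.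

The climb to the saddle point can be split by partner, and in that split the 25.2 kcal/mol of electronic energy to distort partner A, the 13.0 kcal/mol of electronic energy to distort partner B and the electronic interaction energy of -18.6 kcal/mol between them add up to the barrier of 19.6 kcal/mol in electronic energy above the separated molecules at B3LYP-D3(BJ)/def2-SVP in the gas phase. Of the two costs of deformation, the electronic distortion energy of partner B at B3LYP-D3(BJ)/def2-SVP in the gas phase, 13.0 kcal/mol, is smaller than that of partner A, 25.2 kcal/mol. The main figure for the climb is a barrier of 27.8 kcal/mol at ωB97M-V/def2-TZVP//B3LYP-D3(BJ)/def2-SVP in the gas phase, in electronic energy, above the separated molecules. The blind forecast of 27.0 kcal/mol for the barrier in electronic energy above the separated molecules at ωB97M-V/def2-TZVP//B3LYP-D3(BJ)/def2-SVP in the gas phase came out 0.8 kcal/mol too low, which counts as a hit. The whole step, from start to finish, comes with a reaction energy of -34.8 kcal/mol at ωB97M-V/def2-TZVP//B3LYP-D3(BJ)/def2-SVP in the gas phase, in electronic energy, between the separate, relaxed molecules of the two sides.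

Next comes the geometry of the saddle point, where the reacting atoms form a ring of six atoms in an endo arrangement. The optimised structure has a C7-C8 distance of 2.12 Å at the transition state. The forecast of 2.12 Å for C7-C8 came out exactly right, which counts as a hit. The other new bond appears as a C1-N9 distance of 2.14 Å. The forecast of 2.35 Å for C1-N9 came out 0.21 Å too long. The finished ring has a C7-C8 distance of 1.54 Å at the product end of the path and a C1-N9 distance of 1.46 Å.

How far the electrons have moved at the saddle point is a question for the bond orders, and charges are IAO charges and bond orders are Wiberg bond orders in the IAO basis, at B3LYP-D3(BJ)/def2-SVP. In the new bonds, the bond order of C7-C8 at the transition state, 0.42, and that of C1-N9, 0.38, are about the same. Measured against the finished ring, C7-C8 has covered 42% of the way to its product bond order at the transition state, and C1-N9 has covered 37% of the way to its product bond order. The calculation assigns the pair a synchronicity of 0.94 at the transition state. Within the carbon chain of the diene, the same structure has C2-C3 with a bond order of 1.36 at the transition state, C7-C2 with a bond order of 1.44 and C3-C1 with a bond order of 1.45. The imine keeps C8-N9 with a bond order of 1.48. Along the reaction coordinate, the path runs in one stage. For the pair of new bonds, the two forming bonds have made 40% of their change in bond order on average at the transition state. The blind forecast that the transition state would be central does not hold: the saddle point is early.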